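Start with what sits on the reacting atoms in `CC(C)[C:3]#[N+:1][O-:5].C[C:8]#[C:2]C=O>>CC(C)[c:3]1[n:1][o:5][c:2](C=O)[c:8]1C`. C3 carries the isopropyl group and is triply bonded to N1, and N1 bears O5 with its negative charge. On the other partner, C8 carries a methyl group and C2 carries the aldehyde group, and a triple bond joins C8 and C2.

The step drawn here, read from left to right, is a 1,3-dipolar cycloaddition of a nitrile oxide to an alkyne.

Which bonds have to appear? C3-C8 forms and O5-C2 forms, so a ring of five atoms closes.

What should you expect from these structures alone? The forecaster reasoned that the aldehyde group on the triple bond would lower the alkyne's empty orbital and speed the addition. It thought that the isopropyl group and the methyl group at the new carbon-carbon bond would offset part of that activation. It judged that the alkyne would have to pay for bending toward the transition state.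

And what about the energy of the whole step? The forecaster expected a reaction that gives off energy because two pi bonds would be traded for two sigma bonds. It reasoned that the reactive nitrile oxide would be consumed and that the product ring would keep the aldehyde in conjugation.

Now turn to the calculation.

The setting, unless another is named: electronic energy, ωB97M-V/def2-TZVP//B3LYP-D3(BJ)/def2-SVP, the gas phase, with a barrier measured from the separated molecules.

How high is the saddle point? The bare climb comes out as a barrier of 14.8 kcal/mol above the separated molecules, in electronic energy at ωB97M-V/def2-TZVP//B3LYP-D3(BJ)/def2-SVP in the gas phase. Concerning that height, the blind forecast of 12.0 kcal/mol for the barrier in electronic energy above the separated molecules at ωB97M-V/def2-TZVP//B3LYP-D3(BJ)/def2-SVP in the gas phase was 2.8 kcal/mol too low.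

But is that the only number you can call the barrier? Zero-point energy is the vibrational energy that a molecule keeps even in its lowest vibrational state. With that term included, the climb stands at a barrier of 15.9 kcal/mol above the separated molecules, in electronic energy with zero-point energy at ωB97M-V/def2-TZVP//B3LYP-D3(BJ)/def2-SVP in the gas phase. Go on to enthalpy, and you have a barrier of 15.3 kcal/mol above the separated molecules, in enthalpy at ωB97M-V/def2-TZVP//B3LYP-D3(BJ)/def2-SVP in the gas phase.

What does free energy say? Here you meet a barrier of 29.3 kcal/mol above the separated molecules, in free energy (harmonic, 1 atm) at ωB97M-V/def2-TZVP//B3LYP-D3(BJ)/def2-SVP in the gas phase. Treat the low modes after Grimme, and you have a barrier of 29.4 kcal/mol above the separated molecules, in free energy (low modes after Grimme, 1 atm) at ωB97M-V/def2-TZVP//B3LYP-D3(BJ)/def2-SVP in the gas phase.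

Now switch the standard state. The harmonic treatment gives a barrier of 27.4 kcal/mol above the separated molecules, in free energy (harmonic, 1 M) at ωB97M-V/def2-TZVP//B3LYP-D3(BJ)/def2-SVP in the gas phase. The Grimme treatment gives a barrier of 27.5 kcal/mol above the separated molecules, in free energy (low modes after Grimme, 1 M) at ωB97M-V/def2-TZVP//B3LYP-D3(BJ)/def2-SVP in the gas phase.

Where does the step lead? The path ends with a reaction energy of -78.4 kcal/mol between the minima at the two ends of the path, in electronic energy at ωB97M-V/def2-TZVP//B3LYP-D3(BJ)/def2-SVP in the gas phase. The calculation also yields a reaction energy of -74.8 kcal/mol between the minima at the two ends of the path, in electronic energy at B3LYP-D3(BJ)/def2-SVP in the gas phase. A third figure is a reaction energy of -83.8 kcal/mol between the separate, relaxed molecules of the two sides, in electronic energy at ωB97M-V/def2-TZVP//B3LYP-D3(BJ)/def2-SVP in the gas phase.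

The blind forecast of -65.0 kcal/mol for the reaction energy in electronic energy between the separate, relaxed molecules of the two sides at ωB97M-V/def2-TZVP//B3LYP-D3(BJ)/def2-SVP in the gas phase was 18.8 kcal/mol too high.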